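A: The forecaster had the structures, the bonds that change, the level, the medium and the question. It had no number of the calculation. The step as drawn is `O=C(C(F)(F)F)/[CH:7]=[CH:2]/COC/[CH:9]=[CH:5]/[CH:1]=[CH2:3]>>O=C(C(F)(F)F)[C@H:7]1[CH2:3][CH:1]=[CH:5][C@H:9]2COC[C@@H:2]21`.

B: What kind of step is that?

A: As drawn, from left to right, this step is an intramolecular Diels-Alder reaction.

B: Walk me through the drawing.

A: C3, C1, C5 and C9 make up a chain with double bonds at C3-C1 and C5-C9. A further double bond, C7-C2, carries the trifluoroacetyl group on C7. A tether of two methylene groups and an ether oxygen joins C2 to C9.

B: And what has to change?

A: C3-C7 and C9-C2 form. C1-C5 rises to a double bond, while C3-C1, C5-C9 and C7-C2 drop to single bonds. The drawn product has a six-membered ring of carbon atoms fused to a five-membered ring that holds the oxygen.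

B: What did the forecaster make of the two new bonds?

A: The forecaster reasoned that the strong acceptor on C7 should make the transition state distinctly asynchronous. It argued that C2 should be the end that accepts the attack, so C9-C2 should be well advanced. The forecaster expected C3-C7 to lag and to stay the longer of the two, with the carbonyl group stabilising the developing negative character.

B: And the height of the barrier?

A: The forecaster thought that the tether should lower the entropic price of bringing the two ends together. It expected that setting up the diene and folding the chain would still cost something. It guessed a value from that balance.

B: And the overall look of the transition state?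

A: The forecaster argued that a strongly exothermic step should keep the lagging bond before the midpoint. It concluded that the advanced C9-C2 bond should pull the transition state to central overall.

B: Now the calculation. How high is the climb?

A: Here the level is ωB97M-V/def2-TZVP//B3LYP-D3(BJ)/def2-SVP in the gas phase, energies are told in free energy (low modes after Grimme, 1 atm) and a barrier is measured from the reactant at its lowest located minimum, save where something else is named. In the calculation, keeping the structures of the saddle point and of the minima on both sides as B3LYP-D3(BJ)/def2-SVP gave them, the barrier in free energy (low modes after Grimme, 1 atm) above the reactant at its lowest located minimum in the gas phase is 18.6 kcal/mol at B3LYP-D3(BJ)/def2-SVP, 21.2 kcal/mol at B3LYP-D3(BJ)/def2-TZVP, 21.3 kcal/mol at M06-2X/6-311+G(d,p), 15.8 kcal/mol at PBE0-D3(BJ)/def2-SVP and 23.1 kcal/mol at ωB97M-V/def2-TZVP. The blind forecast of 23.0 kcal/mol for the barrier in free energy (low modes after Grimme, 1 atm) above the reactant at its lowest located minimum at ωB97M-V/def2-TZVP//B3LYP-D3(BJ)/def2-SVP in the gas phase proved 0.1 kcal/mol too low, which counts as a hit.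

B: And the product side?

A: The step ends with a -25.8 kcal/mol reaction energy at ωB97M-V/def2-TZVP//B3LYP-D3(BJ)/def2-SVP in the gas phase, in free energy (low modes after Grimme, 1 atm), between the reactant and the product, each at its lowest located minimum.

B: What does the saddle point look like?

A: Its ring fusion is trans. The carbonyl group on C7 is s-cis: its oxygen lies on the same side of its bond to C7 as the double bond C7-C2. The structure has a single imaginary frequency of 467i cm-1.

B: Which length do you take up next?

A: The optimised structure has C9-C2 at 1.97 Å at the transition state. The forecast of 2.10 Å for C9-C2 proved 0.13 Å too long, which counts as a hit.

B: And the other new bond?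

A: The same structure has C3-C7 at 2.62 Å. The forecast of 2.52 Å for C3-C7 proved 0.10 Å too short, which counts as a hit.

B: What do those two bonds look like in the product?

A: The path arrives at C9-C2 at 1.53 Å at the product end of the path and C3-C7 at 1.56 Å.

B: Which motion carries the molecule across the saddle?

A: Of the stretching of the two forming bonds in the imaginary mode, C9-C2 makes up 86%. The path runs in one stage.

B: What about the bonding itself?

A: Charges are IAO charges and bond orders are Wiberg bond orders in the IAO basis, at B3LYP-D3(BJ)/def2-SVP. The bond order of C9-C2 at the transition state, 0.48, is larger than that of C3-C7, 0.21. The old double bonds show a bond order of 1.57 for C3-C1 at the transition state, a bond order of 1.38 for C5-C9 and a bond order of 1.37 for C7-C2. The middle bond of the diene has a bond order of 1.37 for C1-C5.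

B: How far has each new bond come?

A: C9-C2 has covered 49% of the way to its product bond order, and C3-C7 has covered 22% of the way to its product bond order. On average the two forming bonds stand at 35% of their change in bond order. The blind forecast that the transition state would be central does not hold: the transition state is early.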